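The bonds that have to be made and broken are read from the reaction `CC(=O)OCC[S:2][O:3][CH2:5][C:6]#[CH:8]>>CC(=O)OCC[S@:2]([CH:8]=[C:6]=[CH2:5])=[O:3]`: C8-S2 forms and C5-O3 breaks. As drawn, from left to right, this step is a [2,3]-sigmatropic rearrangement of a propargylic sulfenate to an allenyl sulfoxide. In the reactant, `[CH:8]#[C:6][CH2:5][O:3][S:2]CCOC(C)=O`, S2 is divalent: it carries O3 on one side and a two-carbon chain on the other. That chain ends in an acetate ester, whose single-bonded oxygen stands on the second carbon counted from S2. O3 links S2 to the methylene carbon C5, which bears two hydrogens. C5 is joined by a single bond to C6, which bears no hydrogen, and C6 is joined by a triple bond to C8, the terminal alkyne carbon, which bears one hydrogen. S2 and C8 therefore stand at the two ends of the path S2, O3, C5, C6, C8, and the bond that breaks lies inside this path, between O3 and C5. At the saddle point these reacting atoms form a ring of five atoms. Three further bonds change order as drawn: C6-C5, single in the reactant, rises to a double bond; O3-S2, also single, rises to a double bond; C8-C6, a triple bond in the reactant, is a double bond in the product. In the product, `[CH2:5]=[C:6]=[CH:8][S@:2](=[O:3])CCOC(C)=O`, S2 is drawn as a stereocentre and bears the new bond to C8 beside the two-carbon chain, while O3 bears no bond to carbon. C8, C6 and C5 make up the new allene unit, with one hydrogen on C8 and two on C5. None of the bonds of the two-carbon chain or the ester group changes. Electronic energies in the gas phase, barriers from the reactant at its lowest located minimum; both levels on geometries from B3LYP-D3(BJ)/def2-SVP. The barrier of this step: 22.5 kcal/mol at B3LYP-D3(BJ)/def2-SVP; 24.1 kcal/mol at ωB97M-V/def2-TZVP; the move, +1.6 kcal/mol. The 66 steps of its class computed alike show +1.5 kcal/mol in the median for that change, eight of ten between +0.2 kcal/mol and +2.8 kcal/mol: this step lies inside that span. In eight of ten or more of these steps the class's median, added to the barrier at B3LYP-D3(BJ)/def2-SVP, gave the barrier at ωB97M-V/def2-TZVP to within 1.3 kcal/mol: on a next step of the class computed alike allow for that much. For this step too the sum came within the allowance: 24.0 kcal/mol, 0.1 kcal/mol from its barrier at ωB97M-V/def2-TZVP; with nothing added the two barriers lie 1.6 kcal/mol apart; this step is itself among the 66 steps counted.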